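`C[S@:2](=[O:3])[CH:7]1CC(C(F)F)(C(F)F)[CH2:6]1`

The reactant carries a four-membered carbon ring. Ring carbon C7 bears the sulfur S2, which holds a methyl group and the oxygen O3. The adjacent ring carbon C6 bears H6 and is joined to the ring carbon that carries two difluoromethyl groups, and a methylene links that carbon back to C7. The step runs `C[S@:2](=[O:3])[CH:7]1CC(C(F)F)(C(F)F)[CH2:6]1>>C[S:2][OH:3].FC(F)C1(C(F)F)C[CH:7]=[CH:6]1`. As drawn, from left to right, this step is a sulfoxide syn elimination. H6-O3 forms, H6-C6 breaks, C7-S2 breaks, S2-O3 drops to a single bond, and C6-C7 rises to a double bond. The methyl group stays on S2, which leaves with O3 and H6 as `CSO`, and the ring remains as `FC(F)C1(C(F)F)C=CC1`.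

The forecaster reasoned that the flat ring would hold H6 close to the C7-S2 bond at little conformational cost. The forecaster reasoned that a double bond in a four-membered ring would cost energy as it formed, and that this cost should add to the barrier. The forecaster judged the two difluoromethyl groups a small influence on that barrier. The forecaster reasoned that trading a carbon-sulfur and a carbon-hydrogen bond for an oxygen-hydrogen bond and a ring pi bond should leave the products uphill of the reactant.

As to the numbers, unless the sentence names something else, read every energy as electronic energy at ωB97M-V/def2-TZVP on geometries from B3LYP-D3(BJ)/def2-SVP in the gas phase and every barrier as measured from the reactant at its lowest located minimum. The calculation finds a 41.2 kcal/mol barrier at ωB97M-V/def2-TZVP//B3LYP-D3(BJ)/def2-SVP in the gas phase, in electronic energy, above the reactant at its lowest located minimum. The blind forecast of 34.0 kcal/mol for the barrier in electronic energy above the reactant at its lowest located minimum at ωB97M-V/def2-TZVP//B3LYP-D3(BJ)/def2-SVP in the gas phase was 7.2 kcal/mol too low.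

Zero-point vibration comes in first, with a 37.0 kcal/mol barrier at ωB97M-V/def2-TZVP//B3LYP-D3(BJ)/def2-SVP in the gas phase, in electronic energy with zero-point energy, above the reactant at its lowest located minimum. Enthalpy comes next, with a 36.9 kcal/mol barrier at ωB97M-V/def2-TZVP//B3LYP-D3(BJ)/def2-SVP in the gas phase, in enthalpy, above the reactant at its lowest located minimum. Free energy then appears as a 37.3 kcal/mol barrier at ωB97M-V/def2-TZVP//B3LYP-D3(BJ)/def2-SVP in the gas phase, in free energy (harmonic, 1 atm), above the reactant at its lowest located minimum. A change of standard state gives a 37.3 kcal/mol barrier at ωB97M-V/def2-TZVP//B3LYP-D3(BJ)/def2-SVP in the gas phase, in free energy (harmonic, 1 M), above the reactant at its lowest located minimum. The treatment of low modes after Grimme gives each vibration an entropy between that of a harmonic oscillator and that of a free rotor, closer to the rotor the softer the vibration, while zero-point energy and enthalpy stay harmonic. With that treatment the two standard states yield a 37.0 kcal/mol barrier at ωB97M-V/def2-TZVP//B3LYP-D3(BJ)/def2-SVP in the gas phase, in free energy (low modes after Grimme, 1 atm), above the reactant at its lowest located minimum and a 37.0 kcal/mol barrier at ωB97M-V/def2-TZVP//B3LYP-D3(BJ)/def2-SVP in the gas phase, in free energy (low modes after Grimme, 1 M), above the reactant at its lowest located minimum.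

The count can also start elsewhere. The minimum at the reactant end of the path is a starting point of its own, and from it the climb comes out as a 37.5 kcal/mol barrier at ωB97M-V/def2-TZVP//B3LYP-D3(BJ)/def2-SVP in the gas phase, in electronic energy, above the minimum at the reactant end of the path.

The path ends with a reaction energy of 17.3 kcal/mol at ωB97M-V/def2-TZVP//B3LYP-D3(BJ)/def2-SVP in the gas phase, in electronic energy, between the minima at the two ends of the path. The geometry method has a reaction energy of 7.9 kcal/mol at B3LYP-D3(BJ)/def2-SVP in the gas phase, in electronic energy, between the minima at the two ends of the path. The step carries a reaction energy of 26.9 kcal/mol at ωB97M-V/def2-TZVP//B3LYP-D3(BJ)/def2-SVP in the gas phase, in electronic energy, between the separate, relaxed molecules of the two sides. The blind forecast of 14.0 kcal/mol for the reaction energy in electronic energy between the separate, relaxed molecules of the two sides at ωB97M-V/def2-TZVP//B3LYP-D3(BJ)/def2-SVP in the gas phase was 12.9 kcal/mol too low.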